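`COC1[CH2:3][N:1](C)[CH2:6]1`

Take the bonds that have to be made and broken, H3-H6 on the one hand, C3-H3 and C6-H6 on the other, in this reaction: `COC1[CH2:3][N:1](C)[CH2:6]1>>COC1[CH-:3][N+:1](C)=[CH:6]1.[H][H]`. A class here gathers steps in which the same bonds change; in this step a hydrogen-hydrogen bond forms, two carbon-hydrogen bonds break and a carbon-nitrogen single bond becomes a double bond; its fellow members are steps that start from one molecule, from two public data sets, recomputed here. The sorting looks at the changing bonds and at which of them share an atom, at nothing beyond in the molecule; the members hold up to 7 non-hydrogen atoms.

What is the reactant, then? You are looking at an azetidine: a four-membered ring of one nitrogen and three carbons. N1 carries a methyl group outside the ring and is bonded to C3 and C6, which are both methylene carbons. Those two are linked through the third ring carbon, which has no label and carries a methoxy group and one hydrogen. Where do the two hydrogens of the new bond come from? H3 is one of the two hydrogens on C3, and H6 is one of the two on C6. Each of these carbons is bonded directly to N1, and each gives up one hydrogen. You start from one molecule and end with two, and the smaller of the two is the hydrogen molecule, made of H3 and H6. What is new in the other product? N1-C6 rises to a double bond inside the ring, and N1 now bears a formal positive charge. C3 bears a formal negative charge and one hydrogen, and C6 bears one hydrogen. Count the hydrogens on the ring carbons: you find five in the reactant and three in this product.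

One level throughout, B3LYP-D3(BJ)/def2-SVP, geometries and harmonic frequencies included; 298.15 K, an ideal gas at 1 atm; in this class one molecule passes through the saddle point; each barrier is taken from the minimum at the reactant end of the path. To the electronic barrier are added the changes in zero-point energy and thermal enthalpy and the entropy term, which is minus the temperature times the change in entropy. This step's barrier goes from 77.7 kcal/mol in electronic energy to 71.3 kcal/mol in free energy: by -6.4 kcal/mol. By itself the entropy term is -0.5 kcal/mol: on one molecule's way to the saddle point, translation and nearly all rotation stay as they were. -5.8 kcal/mol is the median correction over 40 of the class's steps, and -6.7 kcal/mol to -4.6 kcal/mol holds four in five of them; the step told here lies inside that range. To estimate a further step of this class, take 5.8 kcal/mol off its electronic barrier and expect to be within 1.2 kcal/mol, as for at least four in five counted steps. For this step the median correction gives 71.9 kcal/mol, the computed barrier 71.3 kcal/mol: a gap of 0.6 kcal/mol, inside the margin.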